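What the forecaster could see were the drawn structures, the bonds that change, the level and the medium; what it could not see was any number of the calculation. The step as drawn is `O=[c:1]1[o:3][c:6](-c2ccc(C(F)F)s2)[n:8][s:7]1>>O=[C:1]=[O:3].FC(F)c1ccc([C:6]#[N+:8][S-:7])s1`.

The step drawn here, read from left to right, is a loss of carbon dioxide from a 1,3,4-oxathiazol-2-one to a nitrile sulfide.

What does the drawing say? The five-membered ring holds C1, O3, C6, N8 and S7 in that order, and S7 closes back onto C1. C1 carries a doubly bonded oxygen outside the ring. C6 carries a thiophene ring, which has a difluoromethyl group at its far end. Two ring bonds break, C6-O3 and S7-C1. C1 leaves with O3 and the outer oxygen as carbon dioxide. C6, N8 and S7 stay on the thiophene ring as a chain, drawn with a triple bond between C6 and N8 and with formal charges on N8 and S7.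

Where should the barrier lie? The forecaster reasoned that the ring itself should govern the barrier. It reasoned that conjugation of the thiophene ring with the developing carbon-nitrogen triple bond should stabilise the nitrile sulfide end and lower the barrier somewhat. The difluoromethyl group was expected to be too remote to do more than modulate that effect slightly.

What should the two breaking bonds look like at the transition state? The forecaster expected S7-C1 to stretch a long way because that bond should begin longer and weaker. It reasoned that the onset of carbon dioxide straightening should reward this stretching early. The forecaster expected C6-O3 to stretch much less because O3 should stay partly bonded until the carbonyl carbon had relaxed.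

And where on the path should the transition state sit? The forecaster concluded that one bond well along and the other only beginning would put it in a central position.

Now the calculation, and the energy comes first. Barriers are counted from the minimum at the reactant end of the path; unless something else is named they are given in free energy (low modes after Grimme, 1 M), in the gas phase, at ωB97M-V/def2-TZVP//B3LYP-D3(BJ)/def2-SVP. The two ends of the path are set apart by a reaction energy in free energy (low modes after Grimme, 1 M) between the minima at the two ends of the path at ωB97M-V/def2-TZVP//B3LYP-D3(BJ)/def2-SVP in the gas phase that comes to 14.0 kcal/mol. The climb itself comes out as a barrier of 40.2 kcal/mol in free energy (low modes after Grimme, 1 M) above the minimum at the reactant end of the path at ωB97M-V/def2-TZVP//B3LYP-D3(BJ)/def2-SVP in the gas phase. The blind forecast of 32.0 kcal/mol for the barrier in free energy (low modes after Grimme, 1 M) above the minimum at the reactant end of the path at ωB97M-V/def2-TZVP//B3LYP-D3(BJ)/def2-SVP in the gas phase came out 8.2 kcal/mol too low.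

What lengths do the two breaking bonds reach? For C6-O3 the calculation has a C6-O3 distance of 1.36 Å at the reactant end of the path and a C6-O3 distance of 2.03 Å at the transition state. The forecast of 1.85 Å for C6-O3 came out 0.18 Å too short.

The path of S7-C1 runs from an S7-C1 distance of 1.79 Å at the reactant end of the path to an S7-C1 distance of 2.22 Å at the transition state. The forecast of 2.45 Å for S7-C1 came out 0.23 Å too long.

The last question is the look of the transition state. Bond orders are Wiberg bond orders in the IAO basis and charges are IAO charges, at B3LYP-D3(BJ)/def2-SVP. The optimised structure has a bond order of 0.28 for C6-O3 at the transition state and a bond order of 0.51 for S7-C1. Beside them stand a bond order of 2.19 for C6-N8 and a bond order of 1.55 for C1-O3. C6-O3 stands at 73% of its change in bond order, and S7-C1 stands at 51% of its change in bond order. C6-O3 is further along than S7-C1 at the transition state. The two breaking bonds have made 62% of their change in bond order on average at the transition state, with a synchronicity of 0.82 at the transition state. The path runs in one stage, and along the path C6-O3 changes before S7-C1. The blind forecast that the transition state would be central does not hold: the saddle point is late.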